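`C/[N+:2]([O-:4])=[CH:1]/C#N.FC(F)(F)[C:5]#[CH:6]`

Let us draw the ring in which the bonds change: at the saddle point the reacting atoms C1, N2, O4, C6 and C5 form a ring of five atoms. Three of them come from `C/[N+:2]([O-:4])=[CH:1]/C#N`, where C1 carries a cyano group and a hydrogen, N2 carries a methyl group and the formal positive charge, and O4 carries the formal negative charge. The other two come from `FC(F)(F)[C:5]#[CH:6]`, where C5 bears the trifluoromethyl group and C6 is the end with the hydrogen.

We read the changes off the drawing. C1-C5 forms and O4-C6 forms. C1-N2 drops to a single bond, and the triple bond C5-C6 ends as a double bond in the product `C[N:2]1[O:4][CH:6]=[C:5](C(F)(F)F)[C@@H:1]1C#N`. The formal charges on N2 and O4 are gone there, and the trifluoromethyl group stands next to the carbon that holds the cyano group.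

The saddle point and the minima on both sides of it are optimised at B3LYP-D3(BJ)/def2-SVP; every other level we write on the board is a single point on those structures. Here we fix our convention: unless something else is named, an energy here is an electronic energy at B3LYP-D3(BJ)/def2-SVP in the gas phase, and a barrier is counted from the separated molecules.

Now our questions. How high is the barrier at the level that found the geometries? What does each of the two other levels do to that number? We voice nothing in advance and go through the levels in turn.

We begin with the shifts. For the level that shares its name in part with the geometry's own, the calculation finds that in electronic energy in the gas phase, the change from B3LYP-D3(BJ)/def2-SVP to B3LYP/6-31G(d)//B3LYP-D3(BJ)/def2-SVP raises the barrier, counted from the separated molecules, by 6.5 kcal/mol. Then we turn to the remaining level, where in electronic energy in the gas phase, the change from B3LYP-D3(BJ)/def2-SVP to ωB97X-D/def2-TZVP//B3LYP-D3(BJ)/def2-SVP raises the barrier, counted from the separated molecules, by 7.4 kcal/mol.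

Now we write the barriers themselves in the same order: keeping the structures of the saddle point and of the minima on both sides as B3LYP-D3(BJ)/def2-SVP gave them, the barrier in electronic energy above the separated molecules in the gas phase is 6.1 kcal/mol at B3LYP-D3(BJ)/def2-SVP, 12.6 kcal/mol at B3LYP/6-31G(d) and 13.5 kcal/mol at ωB97X-D/def2-TZVP.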